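Two bonds have to break in `C[C:9]1=[C:8](OC(F)(F)F)[CH2:5][N:7]=[N:1][CH2:6]1>>C[C:9]([C:8](OC(F)(F)F)=[CH2:5])=[CH2:6].[N:7]#[N:1]`: C5-N7 and C6-N1. On the making side, the drawing asks for no bond between atoms that start apart. Everything else happens on bonds that are already there. C5-C8 rises to a double bond. C9-C6 rises to a double bond. C8-C9 drops to a single bond. N1-N7 rises to a triple bond.

Now the starting material, read off the drawing. It is a six-membered ring of four carbons and two nitrogens. N1 and N7 are neighbours and share a double bond. Each nitrogen holds one methylene carbon: N7 holds C5, and N1 holds C6. C5 is attached to C8, C6 is attached to C9, and C8 and C9 share the ring's carbon-carbon double bond. C8 carries the trifluoromethoxy group through its oxygen, and C9 carries a methyl group. The two carbon-nitrogen bonds are therefore different as drawn: C5-N7 has its carbon next to the carbon with the trifluoromethoxy group, and C6-N1 has its carbon next to the carbon with the methyl group.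

Next, the bookkeeping. One molecule goes in and two come out. The two nitrogens leave as a neutral molecule, `N#N`. The four carbons stay joined as a chain, C5, C8, C9, C6, and that chain is the diene `[CH2:6]=[C:9](C)[C:8](=[CH2:5])OC(F)(F)F`, with a methylene group at each end. The trifluoromethoxy group stays on C8 and the methyl group stays on C9. No hydrogen moves, since each methylene carbon keeps its two hydrogens, and no species carries a formal charge. The scheme needs no second reagent.

What I want from the calculation is one figure: how much energy it takes to reach the saddle point for this loss of nitrogen.

Energies are electronic, at B3LYP-D3(BJ)/def2-SVP; the barrier is counted from the minimum at the reactant end of the path; each number in a solvent rests on single points at the gas-phase geometries and is set against the gas phase; 0.5 kcal/mol or less counts as about the same. The calculation finds a barrier of 10.8 kcal/mol in the gas phase. Acetonitrile raises the barrier by 1.9 kcal/mol in the conductor-like model and raises it by 2.7 kcal/mol in SMD. Toluene raises the barrier by 1.1 kcal/mol in the conductor-like model and raises it by 1.6 kcal/mol in SMD. Of the two solvents in the conductor-like model, acetonitrile gives the higher barrier, by 0.8 kcal/mol. By charge is meant the IAO charge. The labelled atoms are the six ring atoms as drawn, C5, C8, C9, C6, N1 and N7, and the bonds that change at them are C5-N7 and C6-N1, which break, and C5-C8, C9-C6, C8-C9 and N1-N7, which change order. The labelled atoms bear about as much charge, whatever its sign, at the transition state as at the reactant end of the path: within 0.10 e. Of every 100 of the 8,461 steps computed alike whose labelled atoms bear about as much charge, signs aside, at the transition state, within 0.10 e, acetonitrile in the conductor-like model lowers the barrier in 54, leaves it about the same in 33 and raises it in 13: this step is one of the 13 with the higher barrier; in SMD acetonitrile raises this step's barrier.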